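`[CH3:5][OH:4].C1COC([CH:6]=[O:2])O1`

Two bonds have to be made here, H5-C6 and H4-O2, and two have to be broken, H5-C5 and O4-H4, and we write the whole change on the board as `[CH3:5][OH:4].C1COC([CH:6]=[O:2])O1>>[CH2:5]=[O:4].C1COC([CH2:6][OH:2])O1`. As drawn, from left to right, this step is an uncatalysed transfer of two hydrogens from an alcohol to a carbonyl group. Let us read the two partners atom by atom. In `[CH3:5][OH:4]` the carbon C5 carries H5 and the oxygen O4 carries H4, and C5 and O4 are joined by a single bond. In `[O:2]=[CH:6]C1OCCO1` the carbon C6 is joined to O2 by a double bond, and C6 is also attached to a ring carbon. That ring has five members, two of them oxygens, and it stands unchanged on both sides of the arrow.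

Now the right-hand side. H5 has gone from C5 to C6, and H4 has gone from O4 to O2. H5 travels from carbon to carbon, H4 from oxygen to oxygen. On the right stand `[CH2:5]=[O:4]` and `[OH:2][CH2:6]C1OCCO1`. C5-O4 rises to a double bond, and C6-O2 drops to a single bond. We have two things to settle on this path: where the transition state lies, and how the bonds keep time with one another.

Two conventions go up on the board: barriers are counted from the complex of the two partners; unless something else is named they are given in electronic energy, in the gas phase, at B3LYP-D3(BJ)/def2-SVP. Further, the bond orders are of Wiberg's kind, in the IAO basis.

We follow H5 and H4 along the path, reading the four bonds to these two hydrogens at each point where we stop. At 1% of the stretch of the path in which the bonds change the electronic energy at B3LYP-D3(BJ)/def2-SVP in the gas phase is 12.2 kcal/mol above the complex of the two partners, with H5-C6 at 1.92 Å (bond order 0.05), H4-O2 at 1.65 Å (0.10), H5-C5 at 1.11 Å (0.90), O4-H4 at 0.97 Å (0.77).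

Where does the transition state lie? The transition state lies at 48% of the stretch of the path in which the bonds change. How far have the bond changes come there? Judged by how far the bond changes have come at the transition state, 50% on average (under 40% early, over 60% late), the transition state is central; the per cent of the stretch says where it lies on the way, which is another measure. And how do the four bonds to H5 and H4 stand against one another at that point? H5-C6, H4-O2, H5-C5 and O4-H4 are about equally far along at the transition state. How high is that point? The climb comes out as a 30.4 kcal/mol barrier in electronic energy above the complex of the two partners at B3LYP-D3(BJ)/def2-SVP in the gas phase. Beside it stands a 34.7 kcal/mol barrier in electronic energy above the complex of the two partners at ωB97M-V/def2-TZVP//B3LYP-D3(BJ)/def2-SVP in the gas phase.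

Do H5-C5 and O4-H4 change together or one after the other? Along the path H5-C5 and O4-H4 change together.

We stop once more to read H5 and H4. At 95% of the stretch of the path in which the bonds change the electronic energy at B3LYP-D3(BJ)/def2-SVP in the gas phase is 12.5 kcal/mol above the complex of the two partners, with H5-C6 at 1.11 Å (bond order 0.88), H4-O2 at 0.98 Å (0.78), H5-C5 at 1.91 Å (0.06), O4-H4 at 1.69 Å (0.09). At 95% of that stretch the path is not yet at its end: the energy there lies 8.9 kcal/mol above the minimum at the product end of the path. The calculation finds a reaction energy in electronic energy between the minima at the two ends of the path at B3LYP-D3(BJ)/def2-SVP in the gas phase that comes to 3.6 kcal/mol.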